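`F[C:2](=[CH2:7])[CH:4]=[O:1].C1C[CH:9]=[CH:6]O1`

Question: how does the barrier of this ring closure respond when the group on C2 of the enal is ethyl, fluoro, chloro or bromo, and which other computed quantity goes along with it?

All four enals carry the varied group on C2, the inner carbon of the chain O1, C4, C2, C7. On one side C2 is bonded to the aldehyde carbon C4, which holds the oxygen O1. On the other side it is bonded to the methylene end C7. As drawn, the members fall into two groups: a halogen atom sits on C2 in `[CH2:7]=[C:2](F)[CH:4]=[O:1]`, `C=C(Cl)C=O` and `C=C(Br)C=O`, and an ethyl group, attached through carbon, sits there in `C=C(C=O)CC`. The other reactant is the same in every case, `[CH:9]1=[CH:6]OCC1`, a five-membered ring with one oxygen atom. Its double bond joins C6, which carries that ring oxygen, to C9, which carries a ring methylene group.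

Two bonds form in each member: C7-C6 and O1-C9. In the same step C2-C4 rises to a double bond, while C7-C2, C4-O1 and C6-C9 each drops to a single bond. For the ethyl member the whole change reads `CC[C:2](=[CH2:7])[CH:4]=[O:1].C1C[CH:9]=[CH:6]O1>>CC[C:2]1=[CH:4][O:1][C@@H:9]2CCO[C@@H:6]2[CH2:7]1`. The product has a new six-membered ring of O1, C4, C2, C7, C6 and C9, fused to the five-membered ring. The varied group still sits on C2, which now carries the ring double bond to C4. C7 ends as the ring methylene between C2 and C6. The varied group is thus attached to neither C7 nor O1, the two enal atoms that take a new bond; it stands one atom away from each of C7 and C4. At the transition state the reacting atoms form a ring of six atoms in every member.

The forecaster reasoned that electrons would flow from the cyclic enol ether into the enal. It reasoned that anything lowering the acceptor orbital of the enal should speed the reaction. The forecaster reasoned that the group on C2 would tune the electronics of that acceptor directly. The forecaster expected that the halogens would pull electron density away inductively and give lower barriers than an alkyl group. The forecaster thought that fluorine would pay back that pull through lone-pair donation and be the least activating halogen. The forecaster judged that chlorine would donate less and bromine least, and that bromine would also offer the most attractive contact with the incoming ring. The forecaster reasoned that the ethyl group would release electrons and raise the acceptor orbital. It reasoned that this would give a barrier above those of the three halogens. The forecaster expected that the barriers would rise from bromo through chloro and fluoro to ethyl.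

The calculation supplies the energies for this comparison. Barriers are counted from the separated molecules; unless something else is named they are given in electronic energy, in the gas phase, at ωB97M-V/def2-TZVP//B3LYP-D3(BJ)/def2-SVP. The blind forecast that the barriers would rise in the order the bromo member, the chloro member, the fluoro member and the ethyl member holds as far as the calculation tells them apart: in rising order of the barrier in electronic energy above the separated molecules at ωB97M-V/def2-TZVP//B3LYP-D3(BJ)/def2-SVP in the gas phase: the bromo member, 24.0 kcal/mol, and the chloro member, 24.2 kcal/mol, about the same; the fluoro member, 26.9 kcal/mol; the ethyl member, 28.4 kcal/mol. Across the four members this amounts to a range of 4.4 kcal/mol between the lowest and the highest value of the barrier in electronic energy above the separated molecules at ωB97M-V/def2-TZVP//B3LYP-D3(BJ)/def2-SVP in the gas phase in the series. The same four reactions also carry a range of 4.4 kcal/mol between the lowest and the highest value of the barrier in electronic energy above the separated molecules at B3LYP-D3(BJ)/def2-SVP in the gas phase in the series.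

Now the reaction energies, one enal at a time. With the ethyl group on C2 the calculation has a reaction energy for the ethyl member of -28.5 kcal/mol in electronic energy between the separate, relaxed molecules of the two sides at ωB97M-V/def2-TZVP//B3LYP-D3(BJ)/def2-SVP in the gas phase. Fluorine on C2 brings a reaction energy for the fluoro member of -29.5 kcal/mol in electronic energy between the separate, relaxed molecules of the two sides at ωB97M-V/def2-TZVP//B3LYP-D3(BJ)/def2-SVP in the gas phase. Chlorine in that position brings a reaction energy for the chloro member of -31.8 kcal/mol in electronic energy between the separate, relaxed molecules of the two sides at ωB97M-V/def2-TZVP//B3LYP-D3(BJ)/def2-SVP in the gas phase. Bromine there comes with a reaction energy for the bromo member of -31.8 kcal/mol in electronic energy between the separate, relaxed molecules of the two sides at ωB97M-V/def2-TZVP//B3LYP-D3(BJ)/def2-SVP in the gas phase. Does the reaction energy go along with the barrier here?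

Among the four members, in every pair that differs in both, the lower barrier in electronic energy above the separated molecules at ωB97M-V/def2-TZVP//B3LYP-D3(BJ)/def2-SVP in the gas phase goes with the lower reaction energy between the separate, relaxed molecules of the two sides; in one further pair the barrier differs though the reaction energy does not.

The transition states come next. Charges are IAO charges and bond orders are Wiberg bond orders in the IAO basis, at B3LYP-D3(BJ)/def2-SVP. For the new carbon-carbon bond, the optimised structures have a C7-C6 distance of 2.06 Å at the transition state of the ethyl member and a C7-C6 distance of 2.07 Å at the transition state of the fluoro member. Chlorine and bromine on C2 bring a C7-C6 distance of 2.04 Å at the transition state of the chloro member and a C7-C6 distance of 2.03 Å at the transition state of the bromo member.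

How far has each new bond come at the transition state? C7-C6 has made 46% of its change in bond order at the transition state of the ethyl member, and O1-C9 has made 33% of its change in bond order. With fluorine on C2, C7-C6 has made 45% of its change in bond order at the transition state of the fluoro member, and O1-C9 has made 35% of its change in bond order. With chlorine in that position, C7-C6 has made 46% of its change in bond order at the transition state of the chloro member, and O1-C9 has made 31% of its change in bond order. At the transition state of the chloro member, O1-C9 is less advanced than C7-C6. With bromine there, C7-C6 has made 46% of its change in bond order at the transition state of the bromo member, and O1-C9 has made 30% of its change in bond order. C7-C6 is further along than O1-C9 at the transition state of the bromo member.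

Next, the place of each saddle point along the path. The transition state of the ethyl member is early, and the transition state of the fluoro member is central. The transition state of the chloro member is early, and the transition state of the bromo member is early.

The charges remain, beginning with C7, the carbon that bonds to C6 and sits next to the varied group. In rising order of the charge on C7 at the transition state: the fluoro member, -0.27 e; the chloro member, -0.23 e, and the bromo member, -0.22 e, and the ethyl member, -0.22 e, about the same. O1 is the other enal atom that takes a new bond. The calculation places a charge of -0.44 e on O1 at the transition state of the ethyl member beside a charge of -0.43 e on O1 at the transition state of the fluoro member. Chlorine and bromine on C2 bring a charge of -0.43 e on O1 at the transition state of the chloro member and a charge of -0.43 e on O1 at the transition state of the bromo member.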